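`CS[CH:5]=[C:1]=O.CS[CH:6]=[C:3]=O`

A methylthio group sits on C5 in one molecule and on C6 in the other, and each of these carbons is double-bonded to a ketene carbon, C1 and C3 respectively: `CS[CH:5]=[C:1]=O.CS[CH:6]=[C:3]=O>>CS[C@H:5]1[C:1](=O)[C@H:6](SC)[C:3]1=O`. The step drawn here, read from left to right, is a [2+2] cycloaddition of two ketenes to a cyclobutane-1,3-dione. The two partners are one and the same compound, `CSC=C=O`, with different labels on its atoms. In `CS[CH:5]=[C:1]=O`, C5 bears one hydrogen and the sulfur of the methylthio group, and its double bond runs to C1. C1 bears no hydrogen: it has one double bond to C5 and one to oxygen. In `CS[CH:6]=[C:3]=O`, C6 and C3 stand in the same places. Apart from the hydrogens on C5 and C6, the methylthio groups are the only substituents on these four carbons.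

Two bonds form between the molecules. C5 joins C3 in the new bond C5-C3, and C6 joins C1 in the new bond C1-C6. Each sulfur-bearing carbon thus bonds to the ketene carbon of its partner. C5-C1 drops to a single bond, and C6-C3 drops to a single bond. The carbon-oxygen double bonds at C1 and C3 stay as drawn, and so do the bonds from C5 and C6 to sulfur.

The product, `CS[C@H:5]1[C:1](=O)[C@H:6](SC)[C:3]1=O`, has a new ring of four carbon atoms. C1 and C3 are now ketone carbons, each bonded to both C5 and C6, and C5 and C6 are drawn as stereocentres, each bearing one hydrogen and one methylthio group.

On geometries from B3LYP-D3(BJ)/def2-SVP throughout: electronic energies in the gas phase, with barriers from the separated molecules. At B3LYP-D3(BJ)/def2-SVP this step's barrier is 13.5 kcal/mol, at ωB97M-V/def2-TZVP 19.4 kcal/mol: a move by +5.9 kcal/mol. Its class, 99 steps computed alike, has a median of +4.6 kcal/mol for that change, with eight of ten from +3.6 kcal/mol to +5.9 kcal/mol: this step lies at the upper edge of that span. What to allow for on a next step of this class computed alike: 1.3 kcal/mol around the barrier at B3LYP-D3(BJ)/def2-SVP with the class's median added, as in eight of ten or more of these steps. On this step itself 13.5 kcal/mol with the median added gives 18.1 kcal/mol, 1.3 kcal/mol from the 19.4 kcal/mol at ωB97M-V/def2-TZVP: within that allowance; taken as it is, the barrier at B3LYP-D3(BJ)/def2-SVP misses that at ωB97M-V/def2-TZVP by 5.9 kcal/mol; this step is one of the 99 steps counted.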